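A methoxy group sits on one reacting carbon and a chlorinated benzene ring on the next one in the drawn step `C[O:2][C:9][CH2:4]c1ccccc1Cl>>C[O:2]/[CH:9]=[CH:4]\c1ccccc1Cl`.

The step drawn here, read from left to right, is a 1,2-shift of hydrogen in a singlet carbene.

What does C9 bear on the left of the arrow? C9 is the carbene carbon. It has two bonds, one to O2 of the methoxy group and one to C4, and it carries no hydrogen. O2 has the methyl group as its other neighbour.

What does C4 bear? C4 is a methylene carbon. Its four bonds go to C9, to a carbon of the benzene ring and to two hydrogens. One of these hydrogens is named H4. The other has no label and remains on C4 on the right of the arrow.

Where does the chlorine stand? The benzene ring has six carbons, and the chlorine sits on the ring carbon next to the one that carries the side chain. Ring and chlorine are drawn alike on both sides of the arrow.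

Do the two sides differ in their atoms? They hold the same atoms, and the step joins two isomers of one molecule, with no partner taking part.

Which bonds change? H4-C4 breaks and H4-C9 forms in the same step, and C4-C9 rises to a double bond.

What is new in the product? It is an enol ether with a new double bond between C4 and C9. C9 now bears O2 and the former H4, and C4 bears the ring and one hydrogen. As drawn, the methoxy group and the ring stand cis across that double bond.

Both barriers count from the reactant at its lowest located minimum, at B3LYP-D3(BJ)/def2-SVP in the gas phase, with geometries and harmonic frequencies of that level; in this class one molecule passes through the saddle point.

Vibrations keep half a quantum each even at absolute zero: the zero-point energy; its change on the way to the saddle point goes into the barrier.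

This reaction's barrier: 22.3 kcal/mol in electronic energy, 20.0 kcal/mol with zero-point energy; the correction is -2.3 kcal/mol.

117 reactions of the class are counted: their median correction is -2.0 kcal/mol, and four of five run from -2.6 kcal/mol to -1.6 kcal/mol.

Taking 2.0 kcal/mol off the electronic barrier of each of these reactions gave the one with zero-point energy to within 0.6 kcal/mol in at least four cases in five: the margin to keep.

22.3 kcal/mol less 2.0 kcal/mol leaves 20.3 kcal/mol; computed: 20.0 kcal/mol; the gap, 0.3 kcal/mol, lies inside the margin.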